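`O=C(C(F)(F)F)[C@H:1]1[CH:4]=[CH:6][CH2:5]1`

What sits on the reacting atoms, read off the drawing: a trifluoroacetyl group on C1, two hydrogens on the methylene carbon C5, and a single hydrogen on each of C4 and C6, in `O=C(C(F)(F)F)[C@H:1]1[CH:4]=[CH:6][CH2:5]1>>O=C(C(F)(F)F)/[CH:1]=[CH:4]/[CH:6]=[CH2:5]`. The step drawn here, read from left to right, is an electrocyclic ring opening of a cyclobutene. The reactant `O=C(C(F)(F)F)[C@H:1]1[CH:4]=[CH:6][CH2:5]1` is a ketone with a trifluoromethyl group on one side of the carbonyl carbon and a four-membered carbocycle on the other. The ring atoms run C1, C4, C6, C5, and C5 is bonded back to C1. C4 and C6 carry the ring's one double bond, while C1 and C5 are its two saturated carbons. C1 bears the carbonyl carbon, one hydrogen and its two ring neighbours, and it is the one stereocentre as drawn. The carbonyl carbon is bonded directly to C1, and the trifluoromethyl carbon lies two bonds from C1. The carbonyl oxygen and the three fluorines stand outside the list of changing bonds. Four bonds change, all of them between ring atoms. C1-C5 breaks, and the ring opens. C1-C4 rises to a double bond. C4-C6 drops to a single bond. C6-C5 rises to a double bond. The product `O=C(C(F)(F)F)/[CH:1]=[CH:4]/[CH:6]=[CH2:5]` is an open-chain conjugated dienone: the carbonyl carbon now stands on a double bond at C1, drawn trans to C6 across C1-C4, and C5 is a terminal methylene. C4 and C6 keep their one hydrogen each. The geometries come from B3LYP-D3(BJ)/def2-SVP; the barriers, electronic energies in the gas phase, count from the reactant at its lowest located minimum. This step's barrier reads 30.2 kcal/mol at B3LYP-D3(BJ)/def2-SVP and 27.6 kcal/mol at B3LYP-D3(BJ)/def2-TZVP, a move by -2.6 kcal/mol. The class's own record, 208 steps computed alike: a median move of -2.1 kcal/mol, eight of ten from -2.4 kcal/mol to -1.6 kcal/mol: this step lies under the lower end of that span. For a next step of this class computed alike: add the class's median to the barrier at B3LYP-D3(BJ)/def2-SVP and allow for 0.5 kcal/mol: so near the sum came to the barrier at B3LYP-D3(BJ)/def2-TZVP in eight of ten or more of these steps. Held against this step: the sum, 28.1 kcal/mol, lies 0.5 kcal/mol from the barrier at B3LYP-D3(BJ)/def2-TZVP, 27.6 kcal/mol: inside the allowance.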